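How high is the barrier when the ring of this molecule begins to change shape? The drawing comes first: `CN(C)[S:2](=O)(=O)[N:1]1[CH2:3][CH2:6][CH:4]([O:5]c2ncnc3c2CCN3c2ccc(S(C)(=O)=O)cc2F)[CH2:7][CH2:8]1`. The saturated ring holds N1, which bears a sulfamoyl group through S2, with a dimethylamino arm on S2. At the far end of the ring, C4 bears O5, an ether oxygen leading to a pyrimidine fused to a dihydropyrrole ring, whose nitrogen carries a phenyl ring with fluorine and methylsulfonyl groups. The step is a piperidine ring passing out of its chair. The moving atoms are C3, C6, C4, C7, C8 and N1, which make up the whole ring. O5 on C4 is axial and S2 on N1 is equatorial in the starting chair. A chair with an axial group need not be the lower of the ring's two chairs. The source of the energies and coordinates is the neural network potential OrbMol v2.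

The forecaster began from cyclohexane, treating the ring as much like it and taking that ring's barrier and twist-boat energy as the baseline. N1, carrying a strongly electron-withdrawing sulfamoyl group, was judged flattened, with its lone pair partly delocalised toward S2, and a flatter nitrogen already sat nearer the geometry of the half-chair-like transition region. Torsions about the C3-N1 and C8-N1 bonds were also taken to cost less than those about carbon-carbon bonds, so both barrier and twist-boat energy were thought to fall slightly. The bulky group on N1 was pictured swinging to a pseudo-equatorial position and staying out of trouble, its dimethylamino arm perhaps rotating to avoid the ring hydrogens. The axial O5 was credited with a little gauche strain against the hydrogens on the C3 and C8 side of the ring, and leaving the chair was thought to relieve part of it, trimming the end-minus-start energy. The large heteroaryl group on O5 was seen as far from the moving torsions, free to rotate while keeping its conjugated ether plane, with weak gas-phase contacts favouring neither form. Summing up, the forecaster placed the twist-boat somewhat under the cyclohexane value and the barrier a little below the baseline, as the ring still had to pass an eclipsed stretch with little relief from substituents.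

The calculation follows. The potential aims to copy ωB97M-V in def2-TZVPD. A chair lies at the start and a twist-boat at the end. The measure is gas-phase electronic energy, from the starting minimum. The path out of the chair crosses a barrier of 7.4 kcal/mol. One starting conformer stands behind the barrier. The end lies 3.8 kcal/mol above the start. The calculation also gives a return barrier of 3.6 kcal/mol. The angle sum at N1 is about 340° in the chair, 358° at the top and about 360° in the twist-boat. The total pucker of the ring reads 0.58 Å at the top, against 0.57 Å in the chair and 0.73 Å in the twist-boat. The forecast of 9.3 kcal/mol for the barrier lay 1.9 kcal/mol too high. For the end minus the start the guess came to 4.2 kcal/mol, 0.4 kcal/mol too high. This is the first leg of a ring inversion; the way on to the other chair was not computed.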